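What sits at the reacting atoms? In `C/[CH:2]=[N+:7](/C)[O-:8]`, C2 carries a methyl group and one hydrogen and is doubly bonded to N7. N7 carries a second methyl group and a formal positive charge, and it is bonded to O8, which has a formal negative charge. In `C[C:1](C(F)(F)F)=[O:6]`, C1 carries a methyl group and a trifluoromethyl group and is doubly bonded to O6.

What does the step join them into? As drawn, it is `C/[CH:2]=[N+:7](/C)[O-:8].C[C:1](C(F)(F)F)=[O:6]>>C[C@@H:2]1[N:7](C)[O:8][C@:1](C)(C(F)(F)F)[O:6]1`.

As drawn, from left to right, this step is a 1,3-dipolar cycloaddition of a nitrone to a carbonyl group.

What stands on the product side? The product `C[C@H]1O[C@@](C)(C(F)(F)F)ON1C` is a single molecule with no formal charges, built on a five-membered ring of two carbons, two oxygens and one nitrogen.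

Which bonds are new, and which are gone? C2-O6 forms and O8-C1 forms, and these new bonds close the ring. C2-N7 drops to a single bond, and O6-C1 drops to a single bond.

What do the reacting carbons carry in the product? C1 bears O6 and O8 beside its methyl and trifluoromethyl groups, and C2 bears O6 and N7 beside its methyl group and hydrogen. Both are stereocentres as drawn.

Each reaction energy is taken between the separate, relaxed molecules of the two sides; the comparison is of electronic energies in the gas phase; both levels are run on one set of geometries, from B3LYP-D3(BJ)/def2-SVP.

For this step the calculation gives a reaction energy of -21.7 kcal/mol at B3LYP-D3(BJ)/def2-SVP and of -13.2 kcal/mol at B3LYP-D3(BJ)/def2-TZVP: the reaction energy shifts by +8.5 kcal/mol.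

For this class (36 counted steps), the shift has a median of +7.9 kcal/mol, eight of ten from +5.9 kcal/mol to +9.0 kcal/mol; this step is among those counted and lies inside that span.

For a further step of this class, the class's rule gives that step's reaction energy at B3LYP-D3(BJ)/def2-TZVP as the one at B3LYP-D3(BJ)/def2-SVP plus 7.9 kcal/mol, allowing 2.0 kcal/mol, as far as that span reaches from the median; that margin is on the change of level alone.

Worked on this step, -21.7 kcal/mol plus 7.9 kcal/mol makes -13.8 kcal/mol; at B3LYP-D3(BJ)/def2-TZVP the calculation gives -13.2 kcal/mol; the two values lie 0.6 kcal/mol apart, inside the margin. For steps of this kind the more reliable ωB97M-V/def2-TZVP puts the reaction energy about 12 kcal/mol lower than B3LYP-D3(BJ)/def2-TZVP does, which would make it about -25 kcal/mol for this step.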